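Let us put the drawing on the board and stand in front of it for a moment: `CCC[c:7]1[n:9][n:5](C2CC2)[c:3](=O)[o:6]1>>CCC[C:7]#[N+:9][N-:5]C1CC1.O=[C:3]=[O:6]`. The step drawn here, read from left to right, is a loss of carbon dioxide from a 1,3,4-oxadiazol-2(3H)-one to a nitrile imine. The forecaster reasoned that the two breaking ring bonds would be unequal partners.

Before we follow that thought, we read the drawing together. The ring has five atoms, and going round it we meet C7, N9, N5, C3 and O6. The propyl group stands on C7, the cyclopropyl group stands on N5, and C3 carries the carbonyl oxygen. C7-O6 and N5-C3 are the bonds that break. C3 leaves with O6 and the carbonyl oxygen as carbon dioxide. The remaining chain has a triple bond between C7 and N9, a formal positive charge on N9 and a formal negative charge on N5.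

Now back to the forecaster. It argued that N5-C3 should resist stretching, because the lone pair on N5 would be shared with the carbonyl and would give that bond partial double-bond character. It reasoned that C7-O6 should give way more readily, since N9 and the propyl group could support C7 as that bond opened. The forecaster pictured a saddle point with C7-O6 strongly stretched and N5-C3 stretched far less. It judged the whole fragmentation to be strongly uphill, because an aromatic ring and two strong bonds would be given up for a high-energy dipole and carbon dioxide. The forecaster concluded that this cost should appear in the barrier. It concluded as well that the transition state should be central, with both bonds extended and neither severed.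

That is as far as the structures took the forecaster, and we turn to the calculation. The energies come next, and what follows is electronic energy with zero-point energy at ωB97X-D/def2-SVP on geometries from B3LYP-D3(BJ)/def2-SVP in the gas phase, with each barrier counted from the minimum at the reactant end of the path, wherever nothing else is named. For the step as a whole the calculation gives a reaction energy of 45.3 kcal/mol in electronic energy with zero-point energy between the minima at the two ends of the path at ωB97X-D/def2-SVP//B3LYP-D3(BJ)/def2-SVP in the gas phase. The climb to the saddle point comes out as a barrier of 56.7 kcal/mol in electronic energy with zero-point energy above the minimum at the reactant end of the path at ωB97X-D/def2-SVP//B3LYP-D3(BJ)/def2-SVP in the gas phase. The blind forecast of 38.0 kcal/mol for the barrier in electronic energy with zero-point energy above the minimum at the reactant end of the path at ωB97X-D/def2-SVP//B3LYP-D3(BJ)/def2-SVP in the gas phase was 18.7 kcal/mol too low.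

We stay at the saddle point and look at its geometry, taking the ring oxygen's bond to carbon to begin with. The optimised structures have C7-O6 measuring 1.36 Å at the reactant end of the path and C7-O6 measuring 2.49 Å at the transition state. The forecast of 2.05 Å for C7-O6 was 0.44 Å too short. Across the ring, at the nitrogen, the same structures give N5-C3 measuring 1.37 Å at the reactant end of the path and N5-C3 measuring 1.67 Å at the transition state. The forecast of 1.80 Å for N5-C3 was 0.13 Å too long, which counts as a hit.

One word on our terms for the next question: by bond order is meant the Wiberg bond order in the IAO basis, by charge the IAO charge, at B3LYP-D3(BJ)/def2-SVP. How far have the bonds come at the saddle point? Among the bonds that stay, we find a C7-N9 bond order of 2.22 at the transition state, a C3-O6 bond order of 1.59 and an N9-N5 bond order of 1.28. On the two that break, the bond order of N5-C3 at the transition state, 0.60, is larger than that of C7-O6, 0.11. C7-O6 has made 90% of its change in bond order at the transition state, and N5-C3 has made 49% of its change in bond order. Along the path the bonds change in one stage. The two breaking bonds have made 69% of their change in bond order on average at the transition state. The blind forecast that the transition state would be central does not hold: the saddle point is late.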